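`Br[C:6]([CH:7]=[CH2:9])=[CH2:3].C1CC1[CH:4]=[O:1]>>Br[C:6]1=[CH:7][CH2:9][O:1][C@@H:4](C2CC2)[CH2:3]1`

`Br[C:6]([CH:7]=[CH2:9])=[CH2:3].CC[CH:4]=[O:1]>>CC[C@H:4]1[CH2:3][C:6](Br)=[CH:7][CH2:9][O:1]1`

One class holds both reactions shown: taken from left to right as drawn, either one is a hetero-Diels-Alder reaction of a diene with a heterodienophile.

Both reactions start from the same diene, a four-carbon chain running C3, C6, C7, C9 with bromine on C6, and in both the partner is an aldehyde whose carbonyl group is C4 and O1. On the left-hand side of the cyclopropyl member stand that diene and the aldehyde with a cyclopropyl group on C4. On the left-hand side of the ethyl member stand the same diene and the aldehyde with an ethyl group on C4. The right-hand side of each member is a single molecule, a six-membered ring made of O1, C4, C3, C6, C7 and C9. Two bonds are new on that side: C3-C4 forms, and C9-O1 forms. C3-C6 drops to a single bond, C7-C9 drops to a single bond, and C4-O1 drops to a single bond. C6-C7 rises to a double bond. The one group changed is the group on C4, cyclopropyl in one member and ethyl in the other. On the left-hand side it sits on the carbonyl carbon. On the right-hand side it sits on the ring carbon bonded to O1 and C3, which puts it directly on an atom whose bonds change.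

One definition serves both members: right-hand side less left-hand side, taken between the separate, relaxed molecules of the two sides; the reaction energies compared are electronic ones, for the gas phase; lower means more negative or less positive, and a lower member is named only where the two differ by more than 1.0 kcal/mol; the same structures, those optimised at B3LYP-D3(BJ)/def2-SVP, are used at both levels.

At B3LYP/def2-SVP the cyclopropyl member shows a reaction energy of -19.7 kcal/mol, the ethyl member one of -22.2 kcal/mol; the two differ by 2.5 kcal/mol, with the ethyl member the lower.

At B3LYP-D3(BJ)/def2-SVP the reaction energy of the cyclopropyl member is -25.5 kcal/mol and that of the ethyl member -27.7 kcal/mol: the ethyl member is lower in reaction energy by 2.2 kcal/mol.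

Subtracting the cyclopropyl member's reaction energy from the ethyl member's gives the energy of a formal exchange: the ethyl member's reaction forwards, the cyclopropyl member's backwards.

Putting B3LYP-D3(BJ)/def2-SVP in place of B3LYP/def2-SVP shifts the cyclopropyl member's reaction energy by -5.8 kcal/mol and the ethyl member's by -5.5 kcal/mol; the difference between the two changes by 0.3 kcal/mol, from -2.5 kcal/mol to -2.2 kcal/mol.

The count for this class covers 1,499 pairs built from 1,358 reactions: the median sizes are 6.8 kcal/mol for the shift of a reaction energy and 0.4 kcal/mol for the change of a difference; in eight pairs out of ten the change stays at 1.3 kcal/mol or less; a lower member is named at B3LYP/def2-SVP in 1,148 pairs; at B3LYP-D3(BJ)/def2-SVP that member stays lower in 1,013, gives way in 6, and the call is too close in 129; this pair is one of the pairs counted for the class.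

Looking ahead to the next pair of this class, the difference at B3LYP-D3(BJ)/def2-SVP can be put equal to the one at B3LYP/def2-SVP, a rule that is off by 1.3 kcal/mol or less eight times out of ten; the lower member stays the lower in 1,013 of 1,148 pairs that can be ranked; for a single reaction energy the median shift is 6.8 kcal/mol: at least twice a difference's 0.4 kcal/mol; whether either level is right in itself, these counts do not say.

This pair: a change of 0.3 kcal/mol in the difference, within the 1.3 kcal/mol that covers eight pairs in ten; the ranking is the same both times: the ethyl member lies lower at B3LYP/def2-SVP and at B3LYP-D3(BJ)/def2-SVP.

How often such an estimate holds was counted on some computed cases of the class; for further cases it may hold less often.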